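`c1c[n:8]ccc1C1CCC1.C[C:9](=[O:6])[O:3][OH:4]`

Reading the drawing, for later me: N8 sits in a pyridine ring with a ring carbon on either side and nothing else on it, while C9 carries a methyl group, a double bond to O6 and a single bond to O3, and the chain runs on from O3 to O4 and ends in H4. The step as drawn: `c1c[n:8]ccc1C1CCC1.C[C:9](=[O:6])[O:3][OH:4]>>c1c[n+:8]([O-:4])ccc1C1CCC1.C[C:9]([OH:6])=[O:3]`. As drawn, from left to right, this step is an oxidation of a pyridine at nitrogen to its N-oxide by a peracid.

Left side, molecule by molecule. `c1cc(C2CCC2)cc[n:8]1` is the pyridine. Its ring is six-membered, and its one substituent is a four-membered cyclobutyl ring. That substituent stands on the ring carbon para to N8. `C[C:9](=[O:6])[O:3][OH:4]` is peracetic acid. Right side: `[O-:4][n+:8]1ccc(C2CCC2)cc1` is the oxidised pyridine, with O4 on N8, and `CC(=O)O` is acetic acid.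

Now the bonds. On the product side N8-O4 is a new bond and O4-O3 is gone, which means O4 passes from O3 to N8. H4-O6 is a new bond too and O4-H4 is gone, which puts H4 on O6. O3-C9 rises to a double bond and C9-O6 drops to a single bond. The two oxygens on C9 trade roles: O3 is the carbonyl oxygen of the acetic acid and O6 its hydroxyl oxygen. N8 has three neighbours on the right, two ring carbons and O4, and bears a formal positive charge. O4 has N8 as its one neighbour there and bears a formal negative charge. Neither reactant bears a formal charge.

The two levels differ in how the energy is computed, not in the structures: the geometries are those of B3LYP-D3(BJ)/def2-SVP; the energies are electronic, in the gas phase; reaction energies are differences between the separate, relaxed molecules of the two sides. At B3LYP-D3(BJ)/def2-SVP this step's reaction energy is -25.6 kcal/mol; at ωB97M-V/def2-TZVP it is -21.4 kcal/mol; that is a shift of +4.2 kcal/mol. Among the 58 steps counted for this class, shifts run from +3.8 kcal/mol to +5.0 kcal/mol in eight cases of ten, with a median of +4.1 kcal/mol; among those counted, this step lies inside that span. For a further step in this class, the class's rule gives that step's reaction energy at ωB97M-V/def2-TZVP as the one at B3LYP-D3(BJ)/def2-SVP plus 4.1 kcal/mol, give or take 0.9 kcal/mol, that span's farthest reach from its median; it is the shift's spread that the margin measures: how near either level comes to the true value is another matter. Worked on this step, -25.6 kcal/mol plus 4.1 kcal/mol makes -21.5 kcal/mol; the calculation at ωB97M-V/def2-TZVP has -21.4 kcal/mol, 0.1 kcal/mol away, inside the margin.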